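`Fc1cc(F)cc([C:6]#[N+:8][S-:4])c1.C[C:1]#[C:7]Br`

C6-C1 and S4-C7 are the two new bonds to be made in `Fc1cc(F)cc([C:6]#[N+:8][S-:4])c1.C[C:1]#[C:7]Br>>C[c:1]1[c:6](-c2cc(F)cc(F)c2)[n:8][s:4][c:7]1Br`.

As drawn, from left to right, this step is a 1,3-dipolar cycloaddition of a nitrile sulfide to an alkyne.

What stands on the left? Two molecules. The nitrile sulfide is a chain of three atoms, C6, N8 and S4, with a triple bond between C6 and N8, a formal positive charge on N8 and a formal negative charge on S4. The alkyne is bromopropyne, and its triple bond is C1-C7.

What stands on the right? One molecule, an isothiazole: a five-membered ring of three carbons, one nitrogen and one sulfur.

What sits at the reacting atoms? C6 carries a phenyl ring with fluorine on both meta positions. C1 carries a methyl group, and C7 carries a bromine atom. In the new bonds, the carbon with the phenyl ring meets the carbon with the methyl group, and sulfur meets the carbon with the bromine atom.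

Which bonds are gone? No pair of atoms loses its bond outright. C6-N8 and C1-C7, each drawn triple on the left, stand as ring bonds on the right. The product is drawn with no formal charges.

Throughout this class two molecules become one; both reaction energies are differences between the separate, relaxed molecules of the two sides, product side less reactant side; a single level serves throughout, B3LYP-D3(BJ)/def2-SVP in the gas phase, for geometries and harmonic frequencies too.

This step's reaction energy: -81.3 kcal/mol in electronic energy, -77.5 kcal/mol with zero-point energy; the correction is +3.8 kcal/mol.

Zero-point energy is what vibrations hold even at absolute zero; where two molecules join, part of their translation and rotation turns into new vibrations, which add to the product side's zero-point energy.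

Whatever the class, over 22,029 computed steps in which two molecules become one, the largest with 28 non-hydrogen atoms, the median correction is +4.5 kcal/mol, four in five from +3.4 kcal/mol to +5.6 kcal/mol; a step of an unknown class can go by this: add 4.5 kcal/mol to its electronic reaction energy, give or take 1.1 kcal/mol. That margin comes from the classes counted, most of them cycloadditions, and holds less often outside them.

Set apart as this class, 396 counted steps show a median correction of +4.1 kcal/mol, with +3.6 kcal/mol to +4.8 kcal/mol for four in five; the step told here stands inside that range.

With the class known, add 4.1 kcal/mol to a further step's electronic reaction energy to get the one with zero-point energy, with a margin of 0.7 kcal/mol (how far that range reaches from its median); such a margin covers the correction alone and says nothing of how accurate either reaction energy is.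

This step by the coarser rule: -76.8 kcal/mol, against -77.5 kcal/mol from the calculation, a gap of 0.7 kcal/mol, inside that rule's margin of 1.1 kcal/mol.

By the class's median, -81.3 kcal/mol plus 4.1 kcal/mol, the estimate for this step is -77.2 kcal/mol: a gap of 0.3 kcal/mol to the computed -77.5 kcal/mol, inside the class's margin of 0.7 kcal/mol; the nearer estimate is the class's. With the geometries unchanged, a better level, ωB97M-V/def2-TZVP, gives this step an electronic reaction energy of -89.3 kcal/mol.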